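`Cl/[CH:6]=[CH:3]/[O:7][CH2:4][C:2]#[CH:5]`

The question is how high the barrier of this step stands, and how its number changes with the kind of energy and the level quoted. The vinyl carbon C6 carries the chlorine and a double bond to C3, C3 bears O7, O7 is bonded to the methylene carbon C4, and C4 sits on the alkyne carbon C2, whose triple bond runs to the terminal carbon C5. The reaction as drawn is `Cl/[CH:6]=[CH:3]/[O:7][CH2:4][C:2]#[CH:5]>>Cl[C@H:6]([CH:5]=[C:2]=[CH2:4])[CH:3]=[O:7]`. The new bond C6-C5 forms and O7-C4 breaks. C3-O7 rises to a double bond, C4-C2 rises to a double bond, C2-C5 drops to a double bond, and C6-C3 drops to a single bond. The reacting atoms form a ring of six atoms at the transition state. The step drawn here, read from left to right, is a propargyl Claisen-type [3,3]-sigmatropic rearrangement to an allene.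

The forecaster reasoned that exchanging a carbon-oxygen single bond and a carbon-carbon pi bond for a carbon-oxygen double bond should pay strongly. It thought that turning the alkyne into an allene would give part of that back. The forecaster expected the move of the chlorine from a vinylic to a saturated carbon to trim the driving force further. One would then expect the step to run downhill by a reduced margin. The forecaster reasoned that the barrier should be set mainly by partial breaking of the strong carbon-oxygen bond. It expected the linear propargyl end to add slightly to that cost by having to bend. The chlorine on C6 should have little net effect on the barrier.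

The energies need a convention: what follows is electronic energy at ωB97M-V/def2-TZVP on geometries from B3LYP-D3(BJ)/def2-SVP in the gas phase wherever nothing else is named, with each barrier counted from the reactant at its lowest located minimum. The calculation gives a barrier of 30.2 kcal/mol in electronic energy above the reactant at its lowest located minimum at ωB97M-V/def2-TZVP//B3LYP-D3(BJ)/def2-SVP in the gas phase. As for the height of that climb, the blind forecast of 31.0 kcal/mol for the barrier in electronic energy above the reactant at its lowest located minimum at ωB97M-V/def2-TZVP//B3LYP-D3(BJ)/def2-SVP in the gas phase lies 0.8 kcal/mol over the calculated value and counts as a hit. The step as a whole has a reaction energy in electronic energy between the separate, relaxed molecules of the two sides at ωB97M-V/def2-TZVP//B3LYP-D3(BJ)/def2-SVP in the gas phase that comes to -23.5 kcal/mol. The blind forecast of -14.0 kcal/mol for the reaction energy in electronic energy between the separate, relaxed molecules of the two sides at ωB97M-V/def2-TZVP//B3LYP-D3(BJ)/def2-SVP in the gas phase lies 9.5 kcal/mol over the calculated value.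

Zero-point energy is the energy of vibration that every molecule retains even in its lowest vibrational state. Counting it gives a barrier of 28.2 kcal/mol in electronic energy with zero-point energy above the reactant at its lowest located minimum at ωB97M-V/def2-TZVP//B3LYP-D3(BJ)/def2-SVP in the gas phase. The enthalpy comes next, with a barrier of 27.9 kcal/mol in enthalpy above the reactant at its lowest located minimum at ωB97M-V/def2-TZVP//B3LYP-D3(BJ)/def2-SVP in the gas phase. The harmonic treatment arrives at a barrier of 29.0 kcal/mol in free energy (harmonic, 1 atm) above the reactant at its lowest located minimum at ωB97M-V/def2-TZVP//B3LYP-D3(BJ)/def2-SVP in the gas phase. With low modes after Grimme, the figure is a barrier of 28.7 kcal/mol in free energy (low modes after Grimme, 1 atm) above the reactant at its lowest located minimum at ωB97M-V/def2-TZVP//B3LYP-D3(BJ)/def2-SVP in the gas phase. The other standard state brings a barrier of 29.0 kcal/mol in free energy (harmonic, 1 M) above the reactant at its lowest located minimum at ωB97M-V/def2-TZVP//B3LYP-D3(BJ)/def2-SVP in the gas phase and a barrier of 28.7 kcal/mol in free energy (low modes after Grimme, 1 M) above the reactant at its lowest located minimum at ωB97M-V/def2-TZVP//B3LYP-D3(BJ)/def2-SVP in the gas phase.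

The last question concerns other levels on the same geometries. With the saddle point and the minima on both sides kept as optimised at B3LYP-D3(BJ)/def2-SVP, the barrier in electronic energy above the reactant at its lowest located minimum in the gas phase comes to 25.6 kcal/mol at B3LYP-D3(BJ)/def2-SVP, 30.4 kcal/mol at M06-2X/6-31G(d), 32.1 kcal/mol at ωB97X-D/def2-SVP, 31.1 kcal/mol at ωB97X-D/def2-TZVP and 30.2 kcal/mol at ωB97M-V/def2-TZVP. Each of these can then be set beside the level of the geometry itself. Set against B3LYP-D3(BJ)/def2-SVP, M06-2X/6-31G(d)//B3LYP-D3(BJ)/def2-SVP raises the barrier, counted from the reactant at its lowest located minimum, by 4.8 kcal/mol, both in electronic energy in the gas phase. Set against B3LYP-D3(BJ)/def2-SVP, ωB97X-D/def2-SVP//B3LYP-D3(BJ)/def2-SVP raises the barrier, counted from the reactant at its lowest located minimum, by 6.5 kcal/mol, both in electronic energy in the gas phase; likewise, set against B3LYP-D3(BJ)/def2-SVP, ωB97X-D/def2-TZVP//B3LYP-D3(BJ)/def2-SVP raises the barrier, counted from the reactant at its lowest located minimum, by 5.6 kcal/mol, both in electronic energy in the gas phase.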